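As drawn, the reactant `C[CH:9](O)[CH:5](O)[CH:4](N)[O:2]O` is an open chain in which every reacting carbon bears a heteroatom or sits next to one. C4 carries an amino group and the hydroperoxy group, whose inner oxygen is O2. Its neighbour C5 carries a hydroxyl group and is joined to C9, and C9 in turn holds a hydroxyl group and a methyl group. In the product `C[CH:9](O)[CH:4](N)[CH:5](O)[O:2]O` the two groups have traded places across the pair of carbons. C4-O2 breaks and C5-C9 breaks, while C5-O2 forms and C4-C9 forms. The reacting atoms make up a ring of four at the transition state.

From the structures one would expect a costly exchange. The forecaster reasoned that two sigma bonds would have to be partly broken at once with no compensating release elsewhere. It reasoned that the amino group on C4 could feed its lone pair toward the carbon as the oxygen departs, so that stretching of C4-O2 should be the cheapest opening motion. The closing of C5-O2 was expected to come only afterwards, with the carbon migration. The forecaster pictured a single saddle point on a path that would nevertheless behave as two stages, a loosening of the oxygen and then a coupled shift. The forecaster thought that reactant and product should differ little in bonding and stability, so the transition state would sit near the middle. It assumed that the help of the amino and hydroxyl groups would bring the barrier down from a very high value.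

Two conventions are needed for following the path. On the energies, energies are given in electronic energy at B3LYP-D3(BJ)/def2-SVP in the gas phase, unless something else is named, and a barrier is counted from the minimum at the reactant end of the path. For the bonds, the bond orders are of Wiberg's kind, in the IAO basis.

The place to look at the outset of the journey is the oxygen on C4 and the distance it keeps from C5. In the calculation, 24% into the stretch of the path in which the bonds change, the electronic energy at B3LYP-D3(BJ)/def2-SVP in the gas phase stands at 30.0 kcal/mol above the minimum at the reactant end of the path; C4-C9 is 2.56 Å long (bond order 0.01), C5-O2 is 2.61 Å long (0.01), C5-C9 is 1.56 Å long (0.94), C4-O2 is 2.14 Å long (0.45). The carbon skeleton around C5 and C9 is the next thing to watch, along with the two contacts that are to become bonds. Where the saddle point falls on this stretch is a separate question: the transition state comes at 65% of the stretch of the path in which the bonds change. Beyond the top of the profile the four distances can be inspected again, and 75% into the stretch of the path in which the bonds change, the electronic energy at B3LYP-D3(BJ)/def2-SVP in the gas phase stands at 70.0 kcal/mol above the minimum at the reactant end of the path; C4-C9 is 2.15 Å long (bond order 0.44), C5-O2 is 2.03 Å long (0.40), C5-C9 is 2.24 Å long (0.18), C4-O2 is 2.66 Å long (0.03).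

On the sequence of the two bonds to oxygen, the blind forecast that C4-O2 would change before C5-O2 along the path holds: along the path C4-O2 changes before C5-O2. For the two new bonds the computed path states that along the path C4-C9 and C5-O2 change together. The blind forecast that the path would run in two stages does not hold: the path runs in one stage. Concerning the location of the saddle point, the forecast that the transition state would be central holds: judged by how far the bond changes have come, the transition state is central.

What remains is the height of the profile. The optimised path has a barrier in electronic energy above the minimum at the reactant end of the path at B3LYP-D3(BJ)/def2-SVP in the gas phase that comes to 77.4 kcal/mol. A single-point evaluation on the same geometries yields a barrier in electronic energy above the minimum at the reactant end of the path at ωB97M-V/def2-TZVP//B3LYP-D3(BJ)/def2-SVP in the gas phase that comes to 82.3 kcal/mol. As to the height, the blind forecast of 42.0 kcal/mol for the barrier in electronic energy above the minimum at the reactant end of the path at B3LYP-D3(BJ)/def2-SVP in the gas phase was 35.4 kcal/mol too low.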